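Notes for later, one saddle point at several levels. Bonds to make in `C=C/C=C/[c:2]1o[cH:7][cH:4][cH:9]1.FC(F)[CH:1]=[O:5]>>C=C/C=C/[C@@:2]12O[C@@H:7]([CH:4]=[CH:9]1)[C@@H:1](C(F)F)[O:5]2`: C7-C1 and C2-O5. No bond breaks outright. Around the five-membered ring, C7-C4 drops to a single bond, C9-C2 drops to a single bond, and C4-C9 rises to a double bond. On the partner, C1-O5 drops to a single bond.

Reading the left side: in `C=C/C=C/[c:2]1[cH:9][cH:4][cH:7]o1`, C2 and C7 are the two ring carbons next to the ring oxygen, and C2 carries the four-carbon chain with its two double bonds. In `[O:5]=[CH:1]C(F)F`, C1 carries the difluoromethyl group and is double-bonded to O5. On the right, `C=C/C=C/[C@:2]12[CH:9]=[CH:4][C@H:7](O1)[C@@H:1](C(F)F)[O:5]2` has the old ring oxygen as a bridge between C2 and C7, and C2 now holds two oxygens.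

As drawn, from left to right, this step is a hetero-Diels-Alder reaction of a diene with a heterodienophile.

At the saddle point the reacting atoms C7, C1, O5, C2, C9 and C4 form a ring of six atoms, and the transition state is endo, with difluoromethyl as the reference group. The saddle point and the minima on both sides were optimised at B3LYP-D3(BJ)/def2-SVP. Every other level in these notes is a single point on those geometries.

Open questions. What does the barrier come to at each level? What does the reaction energy come to? How far does each single point lie from the geometry's own level?

Unless the sentence names something else, read every energy as electronic energy at B3LYP-D3(BJ)/def2-SVP in the gas phase and every barrier as measured from the separated molecules.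

Barrier first. The geometry's own level gives a barrier of 16.1 kcal/mol above the separated molecules, in electronic energy at B3LYP-D3(BJ)/def2-SVP in the gas phase. The first single point carries a barrier of 21.2 kcal/mol above the separated molecules, in electronic energy at B3LYP/6-31G(d)//B3LYP-D3(BJ)/def2-SVP in the gas phase. The second brings a barrier of 14.4 kcal/mol above the separated molecules, in electronic energy at B3LYP-D3(BJ)/6-31G(d)//B3LYP-D3(BJ)/def2-SVP in the gas phase. The third has a barrier of 18.8 kcal/mol above the separated molecules, in electronic energy at M06-2X/def2-TZVP//B3LYP-D3(BJ)/def2-SVP in the gas phase. The fourth shows a barrier of 17.6 kcal/mol above the separated molecules, in electronic energy at ωB97X-D/6-311+G(d,p)//B3LYP-D3(BJ)/def2-SVP in the gas phase.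

Now the two ends of the path, in the same sequence. The geometry's own level gives a reaction energy that comes to 5.6 kcal/mol between the separate, relaxed molecules of the two sides, in electronic energy at B3LYP-D3(BJ)/def2-SVP in the gas phase. The first single point carries a reaction energy that comes to 10.5 kcal/mol between the separate, relaxed molecules of the two sides, in electronic energy at B3LYP/6-31G(d)//B3LYP-D3(BJ)/def2-SVP in the gas phase. The second brings a reaction energy that comes to 3.8 kcal/mol between the separate, relaxed molecules of the two sides, in electronic energy at B3LYP-D3(BJ)/6-31G(d)//B3LYP-D3(BJ)/def2-SVP in the gas phase. The third has a reaction energy that comes to 1.4 kcal/mol between the separate, relaxed molecules of the two sides, in electronic energy at M06-2X/def2-TZVP//B3LYP-D3(BJ)/def2-SVP in the gas phase. The fourth shows a reaction energy that comes to 2.0 kcal/mol between the separate, relaxed molecules of the two sides, in electronic energy at ωB97X-D/6-311+G(d,p)//B3LYP-D3(BJ)/def2-SVP in the gas phase.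

Finally the shifts of the barrier, again in that sequence. For the first single point, going from B3LYP-D3(BJ)/def2-SVP to B3LYP/6-31G(d)//B3LYP-D3(BJ)/def2-SVP, in electronic energy in the gas phase, raises the barrier, counted from the separated molecules, by 5.1 kcal/mol. For the second, going from B3LYP-D3(BJ)/def2-SVP to B3LYP-D3(BJ)/6-31G(d)//B3LYP-D3(BJ)/def2-SVP, in electronic energy in the gas phase, lowers the barrier, counted from the separated molecules, by 1.7 kcal/mol. For the third, going from B3LYP-D3(BJ)/def2-SVP to M06-2X/def2-TZVP//B3LYP-D3(BJ)/def2-SVP, in electronic energy in the gas phase, raises the barrier, counted from the separated molecules, by 2.7 kcal/mol. And for the fourth, going from B3LYP-D3(BJ)/def2-SVP to ωB97X-D/6-311+G(d,p)//B3LYP-D3(BJ)/def2-SVP, in electronic energy in the gas phase, raises the barrier, counted from the separated molecules, by 1.5 kcal/mol.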